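How high is the barrier of the step `c1(C#CCCCCCC)nc2n(c(nc2c(N)n1)-n1nccn1)C[C:4]#[CH:1].[N-:3]=[N+:7]=[N:9]Cc1ccc(cc1)F>>c1(n(c2nc(nc(N)c2n1)C#CCCCCCC)C[c:4]1[cH:1][n:3][n:7][n:9]1Cc1ccc(cc1)F)-n1nccn1`, and how long are C1-N3 and C4-N9 at its transition state?

The forecaster reasoned that this thermal step without a metal should have one transition state. The reaction is a cycloaddition of an azide to a terminal alkyne that gives the 1,5-triazole.

C1 is the terminal alkyne carbon, and C4 carries the methylene group. N9 carries the fluorobenzyl group, and N3 is the terminal azide nitrogen. Two bonds form: C1-N3 and C4-N9. In the product, the triazole ring bears the methylene group on C4 and the fluorobenzyl group on N9.

The forecaster had the structures, the bonds that change, the method and what was asked, and no number. The forecaster judged the alkyne to be unactivated, with only a methylene link to the purine nitrogen. It reasoned that the mildly withdrawing purine ring should lower the barrier only slightly. It thought the benzyl group and the remote fluorine would have little electronic effect. The forecaster expected the main cost to be the bending of azide and alkyne out of their linear shapes. Two further features were expected to push the barrier slightly upward. The forecaster reasoned that dispersion should stabilise these large partners while they lie in contact before reaction, and that part of this contact would be given up at the saddle point. It also expected some added cost from the orientation that places the two substituents next to each other.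

For the lengths, the forecaster reasoned that N9 should bond somewhat ahead of N3, so C4-N9 should be the shorter of the two forming bonds. It expected the substituents at C4 and N9 to reduce that difference.

The energies and coordinates come from the neural network potential OrbMol v2. The potential stands in for ωB97M-V/def2-TZVPD. Geometries and energies both include a correction from a small network trained on similar steps at the potential's target DFT level. The zero is the complex of the two partners, in gas-phase electronic energy.

For this step the calculation reaches a barrier that comes to 22.4 kcal/mol. The blind forecast of 23.0 kcal/mol for the barrier lies 0.6 kcal/mol over the calculated value. Next comes a -72.8 kcal/mol reaction energy from the first minimum to the last. The barrier is counted from one arrangement and conformer of the partners, and a lower one may exist.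

The saddle point itself is the remaining question. GFN2-xTB gave the Wiberg bond orders and the charges. The two forming bonds show a C1-N3 bond order of 0.29 at the saddle point and a C4-N9 bond order of 0.24. The other labelled bonds carry a C1-C4 bond order of 2.58, an N9-N7 bond order of 1.48 and an N7-N3 bond order of 2.05. The substrate has given up electron density at the saddle point, and the fluorobenzyl azide has taken up electron density at the transition state.

Now the distances. The optimised saddle point has C1-N3 of length 2.11 Å. The forecast of 2.20 Å for C1-N3 is 0.09 Å longer than the calculated value. The same structure has a C4-N9 length of 2.15 Å in the transition state. The guess of 2.10 Å for C4-N9 is 0.05 Å shorter than the calculated value.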